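`C[Si](C)(C)[C@H:5]1[C:6](=O)[CH:3]=[C:4]1c1ncco1>>C[Si](C)(C)/[CH:5]=[C:4](\c1ncco1)[CH:3]=[C:6]=O`

`CC[C:4]1=[CH:3][C:6](=O)[C@@H:5]1[Si](C)(C)C>>CC/[C:4]([CH:3]=[C:6]=O)=[CH:5]\[Si](C)(C)C`

Taken from left to right as drawn, the one reaction is an electrocyclic ring opening of a cyclobutenone to a vinylketene and so is the other.

The oxazol-2-yl member and the ethyl member have in common a four-membered carbon ring on the left-hand side and an open chain on the right-hand side. In the ring, C6 bears the carbonyl oxygen, C5 bears a hydrogen and the trimethylsilyl group, C3 bears a hydrogen, and C3 and C4 share the double bond. The right-hand side of each reaction holds these four carbons as the chain C5, C4, C3, C6, with the oxygen at the C6 end. The C6-C5 bond breaks, and no new bond joins atoms that were unbonded on the left-hand side. The C3-C4 bond drops to a single bond. The C4-C5 bond rises to a double bond, and the C6-C3 bond rises to a double bond. The one group that is changed is the group on C4: an oxazol-2-yl ring, bonded through its carbon between nitrogen and oxygen, in the oxazol-2-yl member, and an ethyl group in the ethyl member. On each side of both reactions this group sits directly on C4, an atom whose bonds change.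

A reaction energy is, for both members, the difference between the reactant and the product, each at its lowest located minimum, left-hand side subtracted from right-hand side; two reaction energies within 1.0 kcal/mol of each other are too close to call; otherwise the more negative one is named as the lower; neither the kind of energy nor the medium changes: each number is an electronic reaction energy in the gas phase; the four numbers rest on the structures optimised at B3LYP-D3(BJ)/def2-SVP. For the reaction energy at B3LYP/def2-SVP the calculation returns -1.5 kcal/mol for the oxazol-2-yl member and 0.2 kcal/mol for the ethyl member: a difference of 1.7 kcal/mol, and the oxazol-2-yl member lies lower. The reaction energies at B3LYP-D3(BJ)/def2-SVP are -1.5 kcal/mol (the oxazol-2-yl member) and -0.1 kcal/mol (the ethyl member), so that the oxazol-2-yl member lies 1.4 kcal/mol lower. Subtracting the oxazol-2-yl member's reaction energy from the ethyl member's gives the energy of a formal exchange: the ethyl member's reaction forwards, the oxazol-2-yl member's backwards. The shifts from B3LYP/def2-SVP to B3LYP-D3(BJ)/def2-SVP are 0.0 kcal/mol (the oxazol-2-yl member) and -0.3 kcal/mol (the ethyl member); the difference was +1.7 kcal/mol and becomes +1.4 kcal/mol: a change of 0.3 kcal/mol. Within the class (350 counted pairs from 307 reactions), one reaction energy shifts by 0.6 kcal/mol and a pair's difference by 0.4 kcal/mol (median sizes); in eight pairs out of ten the difference changes by 0.8 kcal/mol at most; a lower member is named at B3LYP/def2-SVP in 253 pairs; at B3LYP-D3(BJ)/def2-SVP that member stays lower in 238, gives way in none, and the call is too close in 15; that count includes this pair. For one more pair from the class, the difference at B3LYP-D3(BJ)/def2-SVP can be put equal to the one at B3LYP/def2-SVP, a rule that is off by 0.8 kcal/mol or less eight times out of ten; of the 253 ranked pairs the ranking survives in 238; for a single reaction energy the median shift is 0.6 kcal/mol, above the difference's 0.4 kcal/mol yet under two times that; the accuracy of either level is not what these counts test. This pair: a change of 0.3 kcal/mol in the difference, within the 0.8 kcal/mol that covers eight pairs in ten; the ranking is the same both times: the oxazol-2-yl member lies lower at B3LYP/def2-SVP and at B3LYP-D3(BJ)/def2-SVP.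

How often such an estimate holds was counted on some computed cases of the class; for further cases it may hold less often.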